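`CC(=O)c1ccc([C@H:7]2[CH:8]=[CH:1][CH2:4][O:6][S@@:9]2=O)cc1>>CC(=O)c1ccc(/[CH:7]=[CH:8]/[CH:1]=[CH2:4])cc1.O=[S:9]=[O:6]`

`O=[S@@:9]1[O:6][CH2:4][CH:1]=[CH:8][C@H:7]1C1CCC1>>O=[S:9]=[O:6].C1CC(/[CH:7]=[CH:8]/[CH:1]=[CH2:4])C1`

Each of the two reactions drawn here, read from left to right, is a retro-hetero-Diels-Alder loss of sulfur dioxide from a sultine to a diene.

The single change between the two structures is the group on C7: the 4-acetylphenyl member carries a benzene ring there, with an acetyl group at the ring position opposite C7, and the cyclobutyl member carries a four-membered carbon ring, joined to C7 through one of its ring carbons. Everything else in the two reactants is drawn alike. Each is a six-membered ring made up of C7, C8, C1, C4, O6 and S9. C7 is bonded to S9 and to C8, and it bears one hydrogen besides the varied group. C8 and C1 are joined by the ring's double bond, C4 is a methylene carbon bonded to O6, and S9 is bonded to O6 and also bears a doubly bonded oxygen outside the ring.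

In both members, two bonds break, C7-S9 and C4-O6. C7-C8 rises to a double bond, C1-C4 rises to a double bond, O6-S9 rises to a double bond, and C8-C1 drops to a single bond. The varied group therefore stands directly on a reacting atom, C7, which is one end of the breaking C7-S9 bond. The products are sulfur dioxide, which contains S9 and O6, and an open-chain diene running C7, C8, C1, C4, with a trans C7-C8 double bond, the varied group on C7 and a methylene end at C4.

The energies at both levels rest on the geometries optimised at B3LYP-D3(BJ)/def2-SVP; all barriers here are electronic energies in the gas phase; two barriers that lie 1.0 kcal/mol or less apart count as too close to call; both members' barriers are counted from the reactant at its lowest located minimum.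

The 4-acetylphenyl member comes to a barrier of 16.5 kcal/mol at B3LYP/def2-SVP, the cyclobutyl member to one of 21.5 kcal/mol; between the two lies a gap of 5.0 kcal/mol, the 4-acetylphenyl member being the lower.

At B3LYP-D3(BJ)/def2-SVP, the 4-acetylphenyl member has a barrier of 17.3 kcal/mol and the cyclobutyl member one of 20.6 kcal/mol: the two lie 3.3 kcal/mol apart, and the 4-acetylphenyl member has the lower barrier.

With the change of level the 4-acetylphenyl member's barrier moves by +0.8 kcal/mol and the cyclobutyl member's by -0.9 kcal/mol: the gap (the cyclobutyl member's barrier less the 4-acetylphenyl member's) goes from +5.0 kcal/mol to +3.3 kcal/mol and so moves by 1.7 kcal/mol.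

Among 240 counted pairs that 221 reactions of the class form, a barrier's move has a median size of 0.4 kcal/mol, a gap's move one of 0.2 kcal/mol, and eight of ten gaps move by no more than 0.6 kcal/mol; the order that is called at B3LYP/def2-SVP, in 113 pairs, stands at B3LYP-D3(BJ)/def2-SVP in 105, is turned round in none and is too close to call in 8; this pair is among those counted.

Turning to a further pair of the class, the gap at B3LYP-D3(BJ)/def2-SVP is usually found within 0.6 kcal/mol of the gap at B3LYP/def2-SVP; against a gap's 0.2 kcal/mol, a barrier's own median move is 0.4 kcal/mol: twice as much or more; these numbers are on the change of level alone, not on how true either level is.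

This pair's gap moves by 1.7 kcal/mol, beyond the 0.6 kcal/mol that eight of ten keep; the 4-acetylphenyl member has the lower barrier at B3LYP/def2-SVP and at B3LYP-D3(BJ)/def2-SVP alike: the order holds.

How often such an estimate holds was counted on some computed cases of the class; for further cases it may hold less often.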